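In `C[C-:9]([N+:2](CC#N)=[CH2:7])[CH:1]=[C:5](C)[CH3:6]>>C/[C:9]([N:2](CC#N)[CH3:7])=[CH:1]/[C:5](C)=[CH2:6]`, the bonds to be made and broken are H6-C7, which forms, and H6-C6, which breaks. As drawn, from left to right, this step is a [1,6] shift of hydrogen from a methyl group, cis to the dipole on the far carbon of the vinyl group, to the methylene end of a vinyl azomethine ylide, giving an N-methyl-1-aminodiene. The reactant is drawn with two formal charges, plus on N2 and minus on C9, and it is neutral overall. N2 carries the double bond to the methylene carbon C7, and C1 and C5 share the double bond of the vinyl group. C6 is the methyl carbon that holds H6. A second methyl group stands on C5, a third on C9, and a cyanomethyl group on N2. Between the two reacting carbons, C6 and C7, runs an open chain through C5, C1, C9 and N2. N2-C7 drops to a single bond, and C1-C9 rises to a double bond. C5-C1 drops to a single bond, and C6-C5 rises to a double bond. The product is an aminodiene drawn with no formal charges: N2 is an amine nitrogen with C7 as its methyl carbon, and C6 is a terminal methylene carbon. As drawn, the C1-C9 double bond of the product has C5 trans to the methyl group on C9 and cis to N2. One molecule stands on each side of the arrow. The class is one in which one molecule becomes another; each reaction energy is the difference between the reactant and the product, each at its lowest located minimum: what the product side has, less what the reactant side has; the level is B3LYP-D3(BJ)/def2-SVP in the gas phase, for geometries and harmonic frequencies too; for the free energies every species is an ideal gas at 1 atm and 298.15 K; the entropy term is minus the temperature times the change of entropy, product side less reactant side, a plus sign for entropy lost. This step has an electronic reaction energy of -24.0 kcal/mol; in free energy it stands at -23.4 kcal/mol: a correction of +0.6 kcal/mol. The correction splits into +0.8 kcal/mol from zero-point energy and thermal enthalpy and -0.2 kcal/mol from the entropy term. Over all 17,607 computed steps in which one molecule becomes another, whatever their class, none larger than 26 non-hydrogen atoms, the corrections have their median at +0.1 kcal/mol; -1.6 kcal/mol to +3.1 kcal/mol holds four in five; for any such step of a class not counted here the rule by the count of molecules lets the electronic reaction energy stand as the estimate; margin 3.0 kcal/mol. In this class by itself 127 steps are counted: a median correction of +1.4 kcal/mol, with four in five from +0.3 kcal/mol to +2.5 kcal/mol; this step lies inside that range. The class's rule gives a further step's reaction energy in free energy as its electronic reaction energy plus 1.4 kcal/mol, and its margin is 1.1 kcal/mol, which is that range's greatest distance from the median and holds at least four in five of the counted corrections; such a margin covers the correction alone and says nothing of how accurate either reaction energy is; 1.1 kcal/mol on a median correction of 1.4 kcal/mol: more than half: what the class adds for a further step is the direction of the correction more than a number. Worked on this step, the rule by the count of molecules keeps -24.0 kcal/mol; the calculation has -23.4 kcal/mol; the two lie 0.6 kcal/mol apart, inside the count's margin of 3.0 kcal/mol. Worked with the class's median, -24.0 kcal/mol plus 1.4 kcal/mol comes to -22.6 kcal/mol, which lies 0.8 kcal/mol from the computed -23.4 kcal/mol, inside the class's margin of 1.1 kcal/mol; of the two the rule by the count of molecules lands nearer.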